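The bonds to make in `CC(=O)/[CH:3]=[N+:1](/C)[CH2-:4].CC(=O)O[CH:8]=[CH2:6]>>CC(=O)O[C@@H:8]1[C@H:3](C(C)=O)[N:1](C)[CH2:4][CH2:6]1` are C3-C8 and C4-C6; the ones to give up are the second bonds of C8-C6 and C3-N1.

As drawn, from left to right, this step is a 1,3-dipolar cycloaddition of an azomethine ylide to an alkene.

The ylide, `[CH2-:4]/[N+:1](C)=[CH:3]\C(C)=O`, is a chain of three atoms: C3, N1, C4. N1 carries the formal plus charge and a methyl group, and it is double-bonded to C3. C4 is a methylene end with the formal minus charge, singly bonded to N1. C3 has one hydrogen and an acetyl group. The alkene, `[CH2:6]=[CH:8]OC(C)=O`, is vinyl acetate: C8 has one hydrogen and the acetoxy group, attached through its ester oxygen, and C6 is a methylene end. C3 pairs with C8, and C4 pairs with C6. C8-C6 drops to a single bond. The product, `CC(=O)O[C@H:8]1[CH2:6][CH2:4][N:1](C)[C@H:3]1C(C)=O`, has a new five-membered ring of N1, C3, C8, C6 and C4: N1 is a neutral tertiary amine nitrogen, singly bonded to C3, and the acetyl group on C3 and the acetoxy group on C8 stand at two new stereocentres. The transition state is exo, with acetoxy as the reference group, and has the carbonyl of the acetyl group on C3 turned s-trans to the C3-N1 double bond.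

Measured from the separated molecules, the two barriers share one level, B3LYP-D3(BJ)/def2-SVP in the gas phase, which also gave geometries and harmonic frequencies; in this class two molecules meet at the saddle point. Zero-point energy is what a molecule's vibrations keep at absolute zero; a barrier takes in its change from starting point to saddle point. This step's barrier is 5.9 kcal/mol in electronic energy and 7.5 kcal/mol with zero-point energy: a correction of +1.6 kcal/mol. The corrections of 170 counted steps of the class have a median of +1.5 kcal/mol; four fifths lie from +1.1 kcal/mol to +1.9 kcal/mol; the step told here lies inside that range. The class's lesson for a further step: electronic barrier plus 1.5 kcal/mol for the barrier with zero-point energy; a margin of 0.4 kcal/mol covered at least four in five counted steps. This step's own sum, 7.4 kcal/mol, misses the computed 7.5 kcal/mol by 0.1 kcal/mol: inside the margin.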